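`C[C@H:2]1[CH:1]=[C:8](c2ccc(Br)cc2)[CH2:7][C:5]1=[O:9]>>C/[CH:2]=[CH:1]\[C:8](c1ccc(Br)cc1)=[CH2:7].[C-:5]#[O+:9]`

`C[C@@H:2]1[CH:1]=[C:8](C(F)(F)F)[CH2:7][C:5]1=[O:9]>>C/[CH:2]=[CH:1]\[C:8](C(F)(F)F)=[CH2:7].[C-:5]#[O+:9]`

As drawn, from left to right, either reaction is a cheletropic loss of carbon monoxide from a cyclic ketone to a diene.

What stays the same in both reactions is the ring and what happens to it. Each starting molecule is a five-membered ring of C5, C2, C1, C8 and C7: C5 is the ketone carbon carrying O9, C2 bears a methyl group, C1 and C8 are joined by the ring's double bond, and C7 is a methylene carbon. Two bonds break, C2-C5 and C7-C5, the two ring bonds at the ketone carbon. C5 leaves the ring with O9 as carbon monoxide, and C5-O9 rises to a triple bond. In the four-carbon chain that remains, C2-C1 rises to a double bond, C8-C7 rises to a double bond, and C1-C8 drops to a single bond. The one group that is changed stands on C8: the 4-bromophenyl member carries a phenyl ring with bromine para to C8, and the trifluoromethyl member carries a carbon with three fluorine atoms. C8 itself neither gains nor loses a bond to another atom. It stands next to C7, whose bond to C5 breaks. The products of each reaction are carbon monoxide and an open-chain diene with the methyl group on C2, the changed group on C8 and C7 as a methylene end.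

All barriers here come from one level, B3LYP-D3(BJ)/def2-SVP, in the gas phase; either member's barrier starts from the reactant at its lowest located minimum; one set of geometries, from B3LYP-D3(BJ)/def2-SVP, serves both kinds of energy, and the harmonic frequencies come from there too; which barrier is the lower is said only for gaps over 1.0 kcal/mol; the zero-point-corrected energy is the electronic energy plus the zero-point energy of the harmonic vibrations.

In electronic energy one finds a barrier of 58.0 kcal/mol for the 4-bromophenyl member and of 56.6 kcal/mol for the trifluoromethyl member: the two lie 1.4 kcal/mol apart, and the trifluoromethyl member has the lower barrier.

For the 4-bromophenyl member the barrier in the zero-point-corrected energy is 55.3 kcal/mol, for the trifluoromethyl member it is 54.0 kcal/mol, a gap of 1.3 kcal/mol with the trifluoromethyl member as the lower.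

The barriers move by -2.7 kcal/mol for the 4-bromophenyl member and by -2.6 kcal/mol for the trifluoromethyl member between electronic energy and the zero-point-corrected energy; the gap between the two, counted as the trifluoromethyl member's barrier less the 4-bromophenyl member's, changes from -1.4 kcal/mol to -1.3 kcal/mol, by 0.1 kcal/mol.

For the 320 pairs counted in this class, which 264 reactions make up, a single barrier moves by a median of 2.6 kcal/mol, the gap of a pair by a median of 0.1 kcal/mol, signs left aside; eight of ten gaps keep within 0.2 kcal/mol; counted over the 131 pairs whose gap is called in electronic energy: the same order in the zero-point-corrected energy in 125, the other order in none, too close to call in 6; this pair is among those counted.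

For a further pair of this class, carry the gap over from electronic energy to the zero-point-corrected energy unchanged and allow 0.2 kcal/mol, which covers eight cases of ten; the barriers themselves move at least twice as far: 2.6 kcal/mol in the median against 0.1 kcal/mol; none of these numbers says how accurate the harmonic treatment is.

The gap of this pair moves by 0.1 kcal/mol, which lies within the 0.2 kcal/mol of eight in ten; the pair's order holds: the trifluoromethyl member has the lower barrier in electronic energy and in the zero-point-corrected energy.

How often such an estimate holds was counted on some computed cases of the class; for further cases it may hold less often.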